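Here are the two starting molecules for today: `C[C:12](N)([CH2:7]O)[CH2:13][CH:11]=O` and `C=[CH:8][CH:9](N)[NH:6][NH:5]C`.

The first reaction starts from an open chain built around one carbon, C12. This carbon has four different neighbours: a methyl group, an amino group, a hydroxymethyl arm whose carbon is C7, and the methylene carbon C13. C13 in turn carries the aldehyde carbon C11. You have an amine, an alcohol and an aldehyde in one small molecule. The whole change is `C[C:12](N)([CH2:7]O)[CH2:13][CH:11]=O>>C[C:12](N)=[CH2:13].O=[CH:11][CH2:7]O`. Follow the labels round with me. C12-C7 breaks, and the hydroxymethyl arm comes away from the central carbon. C13-C11 breaks, and the aldehyde carbon comes away from the methylene group. C7-C11 forms, and the two freed fragments are now joined to each other. C12-C13 rises to a double bond. The four labelled carbons C7, C11, C13 and C12 close a ring of four atoms at the transition state. What is there at the end? Two molecules. One is `C[C:12](N)=[CH2:13]`, an alkene with the methyl group and the amino group on one of its two carbons. Its partner is `O=[CH:11][CH2:7]O`, an aldehyde with a hydroxyl group on the neighbouring carbon. Every hydrogen stays on the atom that held it at the start.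

The second reaction starts from an open chain too. Its centre is C9, a carbon with one hydrogen, an amino group, a vinyl group attached through C8 and a hydrazine unit attached through N6. N6 is bonded to N5, and N5 bears a methyl group and the hydrogen H5. The whole change is `C=[CH:8][CH:9](N)[NH:6][NH:5]C>>C/[N:5]=[NH+:6]/[CH-:9]N.C=[CH2:8]`. C9-C8 breaks, and the vinyl group leaves the central carbon. N5-H5 breaks and C8-H5 forms: the hydrogen goes from the outer nitrogen to the vinyl carbon. The vinyl group with its new hydrogen is ethene, `C=[CH2:8]`. What remains is `C/[N:5]=[NH+:6]/[CH-:9]N`, drawn with a positive formal charge on N6 and a negative formal charge on C9. The two nitrogen atoms, joined by a single bond at the start, are drawn with a double bond between them at the end.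

Now hold the two drawings next to each other. In both, the central carbon of an open chain bears a primary amino group. In both, two bonds break and one forms. In both, one of the two products is an alkene. And where do the two part? The first reactant has a hydroxyl group and an aldehyde group, while the second reactant holds no oxygen at all and has a nitrogen-nitrogen bond in its chain. The products of the first reaction are drawn free of formal charges, while one product of the second reaction carries two of them. The bonds that break in the first reaction both join carbon to carbon; in the second reaction one joins carbon to carbon and one joins nitrogen to hydrogen. Set the changing bonds of the two drawings side by side: one or more of the bonds that form or break in the second reaction end at a hydrogen atom, in the first reaction none does; both start from one molecule and end as more than one.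

Each barrier is counted from the minimum at the reactant end of the path; all stand at ωB97M-V/def2-TZVP on geometries from B3LYP-D3(BJ)/def2-SVP in the gas phase. A frequency calculation at B3LYP-D3(BJ)/def2-SVP gives the zero-point and thermal terms; the temperature is 298.15 K. The first reaction's barrier in kcal/mol: electronic energy 64.8; with zero-point energy 62.6; enthalpy 62.3; free energy (harmonic, 1 atm) 62.9; free energy (low modes after Grimme, 1 M) 62.8. From electronic energy to free energy, the second reaction's barrier in kcal/mol reads 62.7 (electronic energy), 57.8 (zero-point energy added), 57.7 (enthalpy), 58.1 (free energy, harmonic, 1 atm), 57.9 (free energy, low modes after Grimme, 1 M).

Each chain, you recall, is a single molecule at the start.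

A move of the standard state from 1 atm to 1 M changes neither free-energy barrier: one species goes in and one saddle point comes out in each reaction. What is left of the last step once the standard state is set aside, -0.1 in the first reaction and -0.2 kcal/mol in the second, is the low modes' treatment after Grimme.

For the four-atom exchange among carbons and the hydrogen shift to the vinyl group, in electronic energy the first reaction's barrier is the higher by 2.1 kcal/mol, in free energy (low modes after Grimme, 1 M) by 4.9 kcal/mol: the gap has grown by 2.8 kcal/mol. Hydrogen moves in one drawing and stays put in the other, and in the calculation adding zero-point energy moves the second reaction's barrier by -4.9 and the first reaction's by -2.2 kcal/mol: the second reaction's step is the lower by 2.7 kcal/mol.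

Count the bonds to hydrogen off the starting drawings yourself. The first reactant has three on the methyl group, two on the amino group, two on each methylene carbon, one on the hydroxyl group and one on the aldehyde carbon. The second reactant has three on the vinyl group, one on the central carbon, two on the amino group, one on each hydrazine nitrogen and three on the methyl group. Computed for both chains, the first reaction has eleven modes above 2,500 cm-1 in the reactant and eleven at the saddle point; the second has eleven and ten; in both the first count equals the number of bonds to hydrogen atoms. N5-H5 breaks in the second reaction, and of the two zero-point steps the modes above 2,500 cm-1 give -0.3 in the first reaction and -5.1 kcal/mol in the second, 4.8 kcal/mol apart, the lower in the second reaction; all other modes together give -1.9 in the first and +0.2 kcal/mol in the second. As in 78 of 100 pairs of this kind, the reaction with a hydrogen among the atoms whose bonds form or break has the lower zero-point step. The modes above 2,500 cm-1 are the stretches of the bonds to hydrogen; in the second reaction the one such bond that breaks has no stretch of that kind at the saddle point: it has become the motion over the barrier, which carries no zero-point energy: so the second reaction's barrier with zero-point energy falls.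

Now place the ring of four carbons among its own kind: the first reaction's zero-point step, -2.2 kcal/mol, lies between the first and the last tenth of the 2,894 reactions from one molecule with no hydrogen among the atoms whose bonds form or break, whose changing bonds close a ring of four: median -1.9, first and last tenth -3.3 and -0.8 kcal/mol. Likewise for the passage of hydrogen from nitrogen to carbon, the second reaction's zero-point step, -4.9 kcal/mol, lies between the first and the last tenth of the 268 reactions from one molecule, where a hydrogen goes from nitrogen to carbon: median -3.8, first and last tenth -5.5 and -2.9 kcal/mol.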